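The bonds to settle in `CC(=O)O[C@H]1C[C@H:3]2[C:6](=O)[O:2][C@@H:5]1[CH:1]=[CH:7]2>>O=[C:6]=[O:2].CC(=O)O[C@H]1C[CH:3]=[CH:7][CH:1]=[CH:5]1` are C3-C6 and C5-O2: both break, and every other change is a change of bond order between atoms that are already joined. As drawn, from left to right, this step is a retro-Diels-Alder loss of carbon dioxide from the bicyclic adduct of a 2-pyrone and an alkene.

Where do C3 and C5 stand in the reactant? They are the two bridgeheads of the bicycle, joined by three bridges: C6 with O2, C7 with C1, and a two-carbon bridge made of a methylene group and the carbon that bears the acetate ester group. Breaking C3-C6 and C5-O2 removes the bridge of C6 and O2.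

What becomes of the remaining bonds? C3-C7 rises to a double bond, C1-C5 rises to a double bond, and C7-C1 drops to a single bond. O2-C6 rises to a double bond, and the departing fragment is carbon dioxide, `O=C=O`. The six-membered ring that stays, `CC(=O)O[C@@H]1[CH:5]=[CH:1][CH:7]=[CH:3]C1`, carries C3, C7, C1 and C5 as a diene, closed by the methylene group and the ester-bearing carbon.

Where do the energies of this step come from? The saddle point and the minima on both sides were optimised at B3LYP-D3(BJ)/def2-SVP, and each other level here is a single point on those geometries. Unless something else is named, barriers are counted from the reactant at its lowest located minimum and given in electronic energy, in the gas phase, at B3LYP-D3(BJ)/def2-SVP.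

What does a change of level do to the barrier of this one saddle point? In the calculation, from B3LYP-D3(BJ)/def2-SVP to M06-2X/def2-TZVP//B3LYP-D3(BJ)/def2-SVP the barrier, counted from the reactant at its lowest located minimum, rises by 7.6 kcal/mol; both barriers are in electronic energy in the gas phase. Turning to the other single-point level, from B3LYP-D3(BJ)/def2-SVP to PBE0-D3(BJ)/def2-TZVP//B3LYP-D3(BJ)/def2-SVP the barrier, counted from the reactant at its lowest located minimum, rises by 3.8 kcal/mol; both barriers are in electronic energy in the gas phase.

How high does the saddle point stand at each level? For this loss of carbon dioxide, keeping the structures of the saddle point and of the minima on both sides as B3LYP-D3(BJ)/def2-SVP gave them, the barrier in electronic energy above the reactant at its lowest located minimum in the gas phase is 33.1 kcal/mol at B3LYP-D3(BJ)/def2-SVP, 40.7 kcal/mol at M06-2X/def2-TZVP and 36.9 kcal/mol at PBE0-D3(BJ)/def2-TZVP.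

Where do the two sides of the step lie against each other? The calculation gives a reaction energy of -4.0 kcal/mol at B3LYP-D3(BJ)/def2-SVP in the gas phase, in electronic energy, between the separate, relaxed molecules of the two sides. The next single point gives a reaction energy of -3.5 kcal/mol at M06-2X/def2-TZVP//B3LYP-D3(BJ)/def2-SVP in the gas phase, in electronic energy, between the separate, relaxed molecules of the two sides. The remaining one gives a reaction energy of -1.2 kcal/mol at PBE0-D3(BJ)/def2-TZVP//B3LYP-D3(BJ)/def2-SVP in the gas phase, in electronic energy, between the separate, relaxed molecules of the two sides.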